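In `C=[C:7](/[C:5](C)=[N:1]/N)[NH:8]C>>C=[C:7]=[C:5](C)[N:1](N)[NH:8]C`, N8-N1 forms and N8-C7 breaks. In this step a nitrogen-nitrogen bond forms, a carbon-nitrogen bond breaks, a carbon-carbon single bond becomes a double bond and a carbon-nitrogen double bond becomes a single bond; the steps of its class, steps that start from one molecule, taken from a public data set and computed anew, all share this pattern of bonds between the same elements. The class takes in which changing bonds share an atom and leaves out all else in a structure; in size the members go up to 9 non-hydrogen atoms.

The starting molecule holds an enamine and a hydrazone on neighbouring carbons, joined through C5-C7. C5 is the hydrazone carbon: it bears a methyl group, and its double bond runs to N1. N1 carries a free amino group. C7 is the inner carbon of a terminal methylene double bond, and it holds N8. N8 is a secondary amine nitrogen with one hydrogen and one methyl group. N8 changes partner in this step, from C7 to N1. C5-C7 rises to a double bond, and C5-N1 drops to a single bond. The product `C=[C:7]=[C:5](C)[N:1](N)[NH:8]C` is an allene, with C7 double-bonded to both its methylene carbon and C5. C5 now bears the methyl group and N1 by single bonds. N1 now bears C5, N8 and the amino group, all by single bonds, which makes a chain of three nitrogen atoms. N8 now bears N1, its methyl group and one hydrogen. At the saddle point the reacting atoms N8, C7, C5 and N1 form a ring of four atoms.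

In this class one molecule passes through the saddle point; level, geometries and harmonic frequencies: B3LYP-D3(BJ)/def2-SVP; an ideal gas, 298.15 K, 1 atm; barriers count from the minimum at the reactant end of the path. To the electronic barrier are added the changes in zero-point energy and thermal enthalpy and the entropy term, which is minus the temperature times the change in entropy. This step has an electronic barrier of 87.4 kcal/mol; in free energy it stands at 85.8 kcal/mol: a correction of -1.6 kcal/mol. -1.5 kcal/mol is the median correction over 56 of the class's steps, and -2.5 kcal/mol to -0.6 kcal/mol holds four in five of them; the step told here lies inside that range. A margin of 1.0 kcal/mol around the electronic barrier less 1.5 kcal/mol took in at least four in five of these steps: keep it for a further step. Checked on this step itself: 85.9 kcal/mol from the rule, 85.8 kcal/mol from the calculation, a distance of 0.1 kcal/mol, inside the margin.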